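The bonds that have to be made in `O=[N+]([O-])/[CH:7]=[CH:2]/[CH:8]=[CH2:4].O=C1N(C2CC2)C(=O)[CH:3]=[CH:1]1>>O=C1N(C2CC2)C(=O)[C@H:3]2[C@@H:7]([N+](=O)[O-])[CH:2]=[CH:8][CH2:4][C@@H:1]12` are C4-C1 and C7-C3. The step drawn here, read from left to right, is a Diels-Alder reaction. The diene is a chain of four carbons, C7, C2, C8 and C4, with double bonds drawn at C2-C7 and C4-C8 and a single bond drawn at C8-C2. C7, at one end of the chain, bears a nitro group and a hydrogen; C4, at the other end, is a methylene end. The nitro group stands trans to C8 across the C2-C7 double bond. The dienophile is a five-membered imide ring: two carbonyl carbons flank a nitrogen that carries a cyclopropyl group, and the remaining two ring atoms, C1 and C3, are joined by a double bond. Each of them bears one hydrogen and is bonded to one carbonyl carbon. C1 takes up C4, and C3 takes up C7. C2-C7, C4-C8 and C1-C3 each drop to a single bond, and C8-C2 rises to a double bond. The product has a new six-membered carbon ring, fused to the imide ring at C1-C3, and C7, C3 and C1 are drawn as defined stereocentres. At the saddle point the reacting atoms form a ring of six atoms, and the shape is endo: the rest of the dienophile's ring, the ring that holds C1 and C3, points towards the diene's two inner carbons, C8 and C2. The two barriers told here count from the separated molecules; in this class two molecules meet at the saddle point; all at B3LYP-D3(BJ)/def2-SVP, geometries and harmonic frequencies too, as ideal gases at 298.15 K and 1 atm each. A Gibbs free energy of activation adds to the electronic barrier the changes in zero-point energy, thermal enthalpy and, times minus the temperature, entropy. In free energy the barrier of this step reads 21.4 kcal/mol, in electronic energy 5.6 kcal/mol: they differ by the correction, +15.8 kcal/mol. The entropy term alone comes to +14.9 kcal/mol: at the saddle point two molecules move as one unit, and free motion has turned into vibration. The class is counted over 3,917 steps: their median correction is +15.0 kcal/mol, and four in five of them fall between +14.2 kcal/mol and +15.8 kcal/mol; the step told here lies at the upper end of that range. A margin of 0.8 kcal/mol around the electronic barrier plus 15.0 kcal/mol took in at least four in five of these steps: keep it for a further step. The rule's answer for this step is 20.6 kcal/mol, the calculated barrier 21.4 kcal/mol; they part by 0.8 kcal/mol: inside the margin. On the same geometries the more reliable ωB97M-V/def2-TZVP gives this step an electronic barrier of 13.0 kcal/mol.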